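`C[C:4]#[N+:6][CH2-:5].C/[CH:2]=[CH:7]/CC#N`

Student: When the cyanomethyl group on C7 is replaced by a propanoyl group, what happens to this ring closure?

Tutor: Begin with the bonds. In `C[C:4]#[N+:6][CH2-:5].C/[CH:2]=[CH:7]/CC#N>>C[C:4]1=[N:6][CH2:5][C@@H:2](C)[C@@H:7]1CC#N` two bonds form, C4-C7 and C5-C2, and none breaks as drawn. C7-C2 drops to a single bond, and C4-N6 drops from a triple to a double bond. The product `CC1=NC[C@@H](C)[C@@H]1CC#N` is a five-membered ring.

Now the one change. The cyanomethyl member starts from `[CH2-][N+]#CC` and `C/[CH:2]=[CH:7]/CC#N`; the propanoyl member takes the same `[CH2-][N+]#CC` with `C/[CH:2]=[CH:7]/C(=O)CC`. The varied group stands on C7, an atom that takes one of the new bonds. C2, at the other end of the old double bond, carries a methyl group in both members. How high is the barrier in each member? How far has each new bond come at the transition state? What charge sits on the four carbons that are bonding?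

One convention for the energies: what follows is electronic energy at ωB97M-V/def2-TZVP on geometries from B3LYP-D3(BJ)/def2-SVP in the gas phase, with each barrier counted from the separated molecules, wherever nothing else is named. Set the two members side by side, and from the cyanomethyl member to the propanoyl member the barrier in electronic energy above the separated molecules at ωB97M-V/def2-TZVP//B3LYP-D3(BJ)/def2-SVP in the gas phase goes down by 4.3 kcal/mol, from 5.9 kcal/mol to 1.6 kcal/mol.

For the bonds and atoms, one more convention: by bond order is meant the Wiberg bond order in the IAO basis, by charge the IAO charge, at B3LYP-D3(BJ)/def2-SVP. Now look at each transition state. The transition state is early in both members. Take C4-C7, the new bond on the carbon with the changed group: the share of its change in bond order that C4-C7 has made at the transition state of the cyanomethyl member, 24%, is larger than that at the transition state of the propanoyl member, 14%. Then comes C5-C2, at the other end of the old double bond: the share of its change in bond order that C5-C2 has made at the transition state of the cyanomethyl member, 26%, and that at the transition state of the propanoyl member, 25%, are about the same. At the transition state of the cyanomethyl member, C5-C2 and C4-C7 are about equally far along.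

Now the charges, beginning at the two ends of C4-C7. The charge on C7 at the transition state of the propanoyl member, -0.22 e, is more negative than that at the transition state of the cyanomethyl member, -0.16 e, and the charge on C4 at the transition state of the cyanomethyl member, 0.04 e, is more negative than that at the transition state of the propanoyl member, 0.11 e. Then the two ends of C5-C2. The charge on C5 at the transition state of the cyanomethyl member, -0.24 e, is more positive than that at the transition state of the propanoyl member, -0.29 e, and the charge on C2 at the transition state of the propanoyl member, -0.12 e, is more positive than that at the transition state of the cyanomethyl member, -0.16 e.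

Where does the step end, once the ring is closed? The reaction energy in electronic energy between the separate, relaxed molecules of the two sides at ωB97M-V/def2-TZVP//B3LYP-D3(BJ)/def2-SVP in the gas phase for the propanoyl member, -75.1 kcal/mol, is higher than that for the cyanomethyl member, -77.1 kcal/mol. The geometry calculation has its own pair of barriers: the barrier in electronic energy above the separated molecules at B3LYP-D3(BJ)/def2-SVP in the gas phase for the propanoyl member, -1.6 kcal/mol, is lower than that for the cyanomethyl member, 3.0 kcal/mol.

Does the charge on C4 at the transition state go along with the barrier in this pair? In this pair the lower barrier in electronic energy above the separated molecules at ωB97M-V/def2-TZVP//B3LYP-D3(BJ)/def2-SVP in the gas phase goes with the more positive charge on C4 at the transition state.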